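`[Pd+:2]([c:3]1cnc(nc1)COc1ccn(-c2ccc3c(n(c(n3)C3CC3)C)c2)c(=O)c1)(<-[P:1](C)(C)C)<-[OH:5][B-:4](O)([c:6]1ccc(cc1)F)O`

Pd2 carries a pyrimidine ring at C3, a phosphorus ligand and the hydroxyl oxygen O5 of a boronate, whose B4 also holds further hydroxyl groups and a fluorophenyl ring at C6. Across the pyrimidine from C3, a methylene and an ether oxygen lead to a pyridone, whose ring nitrogen holds a benzimidazole bearing a cyclopropyl group and a methyl group on nitrogen. The whole step reads: `[Pd+:2]([c:3]1cnc(nc1)COc1ccn(-c2ccc3c(n(c(n3)C3CC3)C)c2)c(=O)c1)(<-[P:1](C)(C)C)<-[OH:5][B-:4](O)([c:6]1ccc(cc1)F)O>>[Pd:2](<-[OH:5][B:4](O)O)(<-[P:1](C)(C)C)([c:6]1ccc(cc1)F)[c:3]1cnc(nc1)COc1cc(n(cc1)-c1ccc2nc(n(c2c1)C)C1CC1)=O`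

What happens here is a transmetalation from a bound boronate. The group that moves is the fluorophenyl ring, its fluorine standing across the ring from C6. Pd2-C6 forms and C6-B4 breaks. The phosphine is trimethylphosphine, bound through P1. The origin of both geometries and energies is a neural network potential, OrbMol v2.

The drawing leaves several matters open. Where does C6 sit before the transfer begins? The drawing leaves it out, but C6 bridges B4 and Pd2 from the start. How do the groups on palladium stand as the ring crosses? At the top of the barrier C6 stands opposite P1, and O5 opposite C3. In the starting form, what angle do the aromatic carbons make at the metal, and how does it develop? In the starting form the angle C3-Pd2-C6 is 106°, at the top of the barrier 90°, in the final form 86°.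

How far has the new bond formed at the crossing? Pd2-C6 comes to 2.16 Å at the top of the barrier, against 2.32 Å in the starting form and 2.04 Å in the final form. How far has the old one opened? In the starting form C6-B4 is 1.66 Å, at the top of the barrier 2.02 Å. Does the pyrimidine carbon take part? Pd2-C3 is 1.98 Å in the starting form, 1.98 Å at the top of the barrier and 1.97 Å in the final form. Does the metal keep hold of the oxygen? Pd2-O5 is 2.11 Å in the starting form and 2.14 Å at the top of the barrier. What happens on the boron side? B4-O5 passes from 1.55 Å in the starting form to 1.47 Å at the top of the barrier and to 1.40 Å in the final form, and at the top of the barrier the total of the angles between the oxygens at B4 comes to 343°; it is 330° in the starting form and 360° in the final form. The potential mimics ωB97M-V/def2-TZVPD.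

What does the passage cost?

Barriers start from the first minimum, as gas-phase electronic energy, where nothing else is named. The path crosses a saddle point 11.9 kcal/mol above the start in electronic energy, and the step carries a free energy barrier of 11.1 kcal/mol at 298 K (Grimme's treatment of low modes). The path began from one starting conformer.

In the final form Pd2 holds both aromatic rings, through C3 and C6, along with the phosphine, and O5 belongs to a neutral boric acid attached to the metal. The end lies 1.3 kcal/mol below the start in electronic energy, and in free energy at 298 K the end lies at -2.1 kcal/mol against the start. This form faces a barrier of 13.2 kcal/mol in electronic energy for the way back. The earlier and later steps of the cycle were not calculated.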